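On the board we have `Cl[B:3](Cl)[CH2:7]/[CH:8]=[CH:5]/Oc1ccccc1>>Cl[B:3](Cl)[C@@H:5](Oc1ccccc1)[CH:8]=[CH2:7]`, and we begin with what sits on the reacting atoms. Boron B3 carries two chlorines and is bonded to the methylene carbon C7. C7 is joined to C8, C8 is double-bonded to C5, and C5 bears the phenoxy group and one hydrogen. On the right, B3 stands on C5 beside the phenoxy oxygen, and C7 has become the terminal carbon of a vinyl group. So B3-C5 forms and B3-C7 breaks, while C7-C8 rises to a double bond and C8-C5 drops to a single bond. The step drawn here, read from left to right, is a 1,3-borotropic shift of an allylboron compound.

How high must boron climb to get from C7 to C5? What should the structures lead one to expect? The forecaster reasoned that the two chlorines would feed lone-pair density into the empty p orbital on boron. That donation should weaken the hold of boron on C5 in the transition state and raise the cost. The forecaster also reasoned that the phenoxy oxygen would polarize the C8-C5 double bond toward C5, and that this should help boron reach C5, but the premise is mistaken: the oxygen is a π donor and makes C8 the electron-rich end. The forecaster judged that this supposed phenoxy effect would offset the chlorine effect only in part.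

The two ends of the step invite a second estimate. The forecaster argued that the reactant would enjoy enol-ether conjugation and an internal alkene, while the product would have only an unconjugated terminal vinyl group. Donation from the oxygen lone pair into the antibonding orbital of the boron-carbon bond should win back part of that loss. The forecaster mistakenly thought that boron on the more substituted carbon should help as well, though boron generally prefers the less substituted carbon. The forecaster concluded that the product would lie above the reactant.

Before any number goes on the board, we fix one convention: energies are given in electronic energy at ωB97M-V/def2-TZVP//B3LYP-D3(BJ)/def2-SVP in the gas phase and a barrier is counted from the reactant at its lowest located minimum, unless something else is named. The calculation finds a 24.2 kcal/mol barrier above the reactant at its lowest located minimum, in electronic energy at ωB97M-V/def2-TZVP//B3LYP-D3(BJ)/def2-SVP in the gas phase. On the height of the climb, the blind forecast of 22.0 kcal/mol for the barrier in electronic energy above the reactant at its lowest located minimum at ωB97M-V/def2-TZVP//B3LYP-D3(BJ)/def2-SVP in the gas phase lies 2.2 kcal/mol under the calculated value.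

Do we have a second starting point? We do, and from it we write down a 24.2 kcal/mol barrier above the minimum at the reactant end of the path, in electronic energy at ωB97M-V/def2-TZVP//B3LYP-D3(BJ)/def2-SVP in the gas phase.

Now we change the method and leave the atoms where they are. Side by side, keeping the structures of the saddle point and of the minima on both sides as B3LYP-D3(BJ)/def2-SVP gave them, the barrier in electronic energy above the reactant at its lowest located minimum in the gas phase is 27.1 kcal/mol at B3LYP-D3(BJ)/def2-SVP, 27.0 kcal/mol at B3LYP-D3(BJ)/6-31G(d), 23.2 kcal/mol at M06-2X/def2-TZVP, 22.0 kcal/mol at PBE0-D3(BJ)/def2-SVP and 24.2 kcal/mol at ωB97M-V/def2-TZVP. We take the shifts one at a time: going from B3LYP-D3(BJ)/def2-SVP to B3LYP-D3(BJ)/6-31G(d)//B3LYP-D3(BJ)/def2-SVP, in electronic energy in the gas phase, moves the barrier, counted from the reactant at its lowest located minimum, by 0.1 kcal/mol: the two values count as about the same. The next entry says that going from B3LYP-D3(BJ)/def2-SVP to M06-2X/def2-TZVP//B3LYP-D3(BJ)/def2-SVP, in electronic energy in the gas phase, lowers the barrier, counted from the reactant at its lowest located minimum, by 3.9 kcal/mol. The third says that going from B3LYP-D3(BJ)/def2-SVP to PBE0-D3(BJ)/def2-SVP//B3LYP-D3(BJ)/def2-SVP, in electronic energy in the gas phase, lowers the barrier, counted from the reactant at its lowest located minimum, by 5.1 kcal/mol.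

Last we surround the molecule with a continuum, and two solvents with two models make four cases. In the first case, going from the gas phase to a conductor-like polarizable continuum model of acetonitrile at B3LYP-D3(BJ)/def2-SVP, in electronic energy, lowers the barrier, counted from the reactant at its lowest located minimum, by 2.7 kcal/mol. In the second, going from the gas phase to the SMD (solvation model based on density) continuum model of acetonitrile at B3LYP-D3(BJ)/def2-SVP, in electronic energy, lowers the barrier, counted from the reactant at its lowest located minimum, by 2.5 kcal/mol. The third case is this: going from the gas phase to a conductor-like polarizable continuum model of toluene at B3LYP-D3(BJ)/def2-SVP, in electronic energy, lowers the barrier, counted from the reactant at its lowest located minimum, by 1.5 kcal/mol. And in the fourth, going from the gas phase to the SMD (solvation model based on density) continuum model of toluene at B3LYP-D3(BJ)/def2-SVP, in electronic energy, moves the barrier, counted from the reactant at its lowest located minimum, by 0.9 kcal/mol: the two values count as about the same.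

Where does the step lead? The step closes on a reaction energy that comes to 4.9 kcal/mol between the minima at the two ends of the path, in electronic energy at ωB97M-V/def2-TZVP//B3LYP-D3(BJ)/def2-SVP in the gas phase. We also write a reaction energy that comes to 4.9 kcal/mol between the reactant and the product, each at its lowest located minimum, in electronic energy at ωB97M-V/def2-TZVP//B3LYP-D3(BJ)/def2-SVP in the gas phase. The step carries as well a reaction energy that comes to 5.9 kcal/mol between the minima at the two ends of the path, in electronic energy at B3LYP-D3(BJ)/def2-SVP in the gas phase. The blind forecast of 4.0 kcal/mol for the reaction energy in electronic energy between the reactant and the product, each at its lowest located minimum at ωB97M-V/def2-TZVP//B3LYP-D3(BJ)/def2-SVP in the gas phase lies 0.9 kcal/mol under the calculated value and counts as a hit.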